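`c1ccc(-[c:8]2o[cH:9][cH:4][cH:3]2)cc1.N#C[C:2]#[C:5]C#N>>N#C[C:2]1=[C:5](C#N)[C@H:9]2O[C@:8]1(c1ccccc1)[CH:3]=[CH:4]2`

`CC[c:8]1o[cH:9][cH:4][cH:3]1.N#C[C:2]#[C:5]C#N>>CC[C@:8]12O[C@H:9]([CH:4]=[CH:3]1)[C:5](C#N)=[C:2]2C#N`

Taken from left to right as drawn, each of the two reactions is a Diels-Alder reaction with an alkyne as the dienophile.

Both reactions have the same alkyne on the left-hand side: C2 and C5 are joined by a triple bond, and each of the two carries a cyano group. Beside it stands a furan ring in each case, in which the ring oxygen links C8 and C9, with double bonds C8-C3 and C4-C9 and a single bond C3-C4. The right-hand side of each reaction is one bicyclic molecule. In the phenyl member and the ethyl member alike, two bonds form, C8-C2 and C9-C5. They close a six-membered carbon ring of C8, C2, C5, C9, C4 and C3, and the oxygen bridges C8 and C9 across this ring. C8-C3 drops to a single bond, C4-C9 drops to a single bond, and C3-C4 rises to a double bond. C2-C5 goes from a triple bond to a double bond. No pair of atoms bonded on the left-hand side is parted on the right-hand side. The one group that is changed stands on C8: a phenyl group in the phenyl member, an ethyl group in the ethyl member. On the left-hand side it sits on a ring carbon next to the oxygen. On the right-hand side it sits on the same atom, now a bridgehead joined to the oxygen, C2 and C3. The group is therefore attached directly to an atom that gains a new bond, and C9 lies across the oxygen from it.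

Only the level changes; the reaction energies stay electronic and in the gas phase; reaction energies are ranked with their signs, the more negative being the lower, and not ranked at 1.0 kcal/mol or less apart; one definition serves both members: right-hand side less left-hand side, taken between the separate, relaxed molecules of the two sides; the four numbers rest on the structures optimised at B3LYP-D3(BJ)/def2-SVP.

At B3LYP-D3(BJ)/def2-SVP the phenyl member shows a reaction energy of -11.7 kcal/mol, the ethyl member one of -17.2 kcal/mol; the two differ by 5.5 kcal/mol, with the ethyl member the lower.

Taken at ωB97M-V/def2-TZVP, the reaction energy is -20.1 kcal/mol in the phenyl member's case and -23.9 kcal/mol in the ethyl member's: the ethyl member is lower in reaction energy by 3.8 kcal/mol.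

Run the ethyl member's reaction forwards and the phenyl member's backwards, on paper: the energy of that exchange is the ethyl member's reaction energy less the phenyl member's.

On going from B3LYP-D3(BJ)/def2-SVP to ωB97M-V/def2-TZVP the reaction energy of the phenyl member shifts by -8.4 kcal/mol, the one of the ethyl member by -6.7 kcal/mol; with its sign, the difference is -5.5 kcal/mol before and -3.8 kcal/mol after the change, 1.7 kcal/mol apart.

From 157 reactions of this class 112 pairs were formed and counted: this change of level shifts a reaction energy by 2.5 kcal/mol and the difference within a pair by 0.5 kcal/mol, median sizes; in eight pairs out of ten the difference changes by at most 1.4 kcal/mol; ranking is possible at B3LYP-D3(BJ)/def2-SVP for 92 pairs: at ωB97M-V/def2-TZVP the ranking comes out the same in 81, opposite in none, too close to call in 11; the pairs counted for the class include this pair.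

On a further pair from this class, no correction is applied: the difference at B3LYP-D3(BJ)/def2-SVP is taken over at ωB97M-V/def2-TZVP, and eight times out of ten that misses by 1.4 kcal/mol or less; of the 92 ranked pairs the ranking survives in 81; a difference changes by 0.5 kcal/mol in the median, a reaction energy on its own shifts by 2.5 kcal/mol: at least twice as much; what is measured is the change of level, not the error of either level.

For this pair the rule is off by 1.7 kcal/mol, a miss outside the 1.4 kcal/mol that covers eight pairs in ten; at B3LYP-D3(BJ)/def2-SVP as at ωB97M-V/def2-TZVP, the lower reaction energy belongs to the ethyl member.

How often such an estimate holds was counted on some computed cases of the class; for further cases it may hold less often.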